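`CC(C)[N@@H+:6](C)[BH3-:1].C[CH:7]=[O:9]`

H6-O9 and H1-C7 have to form, and H6-N6 and B1-H1 have to break, in `CC(C)[N@@H+:6](C)[BH3-:1].C[CH:7]=[O:9]>>CC(C)[N:6](C)[BH2:1].C[CH2:7][OH:9]`. I take the structures one at a time. In `CC(C)[N@@H+:6](C)[BH3-:1]` the nitrogen N6 carries H6, a methyl group and an isopropyl group, and it is bonded to B1. B1 carries H1 and two other hydrogens. N6 is drawn with a positive formal charge and B1 with a negative one. In `C[CH:7]=[O:9]` C7 carries a methyl group and one hydrogen and is double bonded to O9. On this side C7 has no bond to H1, and O9 has no bond to H6.

Now the other side. In `CC(C)[N:6](C)[BH2:1]` N6 has lost H6, B1 has lost H1, and both formal charges are gone. B1 stays bonded to N6. In `C[CH2:7][OH:9]` C7 holds the former H1 and O9 holds the former H6. C7-O9 drops to a single bond. The isopropyl group and the methyl group on N6 stay as drawn, and so does the methyl group on C7. So H6 goes from N6 to O9, and H1 goes from B1 to C7. I commit to that reading of the drawing and go on.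

As drawn, from left to right, this step is a transfer of two hydrogens from an amine borane to a carbonyl group.

I fix my terms now. Unless the sentence names something else, read every energy as electronic energy at B3LYP-D3(BJ)/def2-SVP in the gas phase and every barrier as measured from the complex of the two partners. Bond orders are Wiberg bond orders in the IAO basis and charges are IAO charges.

Along the path I keep my eye on H6-O9, H1-C7, H6-N6 and B1-H1. The point at 1% of the stretch of the path in which the bonds change has an electronic energy at B3LYP-D3(BJ)/def2-SVP in the gas phase of 5.3 kcal/mol above the complex of the two partners, with 1.67 Å for H6-O9 (bond order 0.10), 2.11 Å for H1-C7 (0.06), 1.03 Å for H6-N6 (0.79), 1.24 Å for B1-H1 (0.91).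

Where does the transition state lie? The transition state comes at 44% of the stretch of the path in which the bonds change.

How high does it stand? The calculation gives a barrier of 12.7 kcal/mol above the complex of the two partners, in electronic energy at B3LYP-D3(BJ)/def2-SVP in the gas phase. Beside it stands a barrier of 16.1 kcal/mol above the complex of the two partners, in electronic energy at ωB97M-V/def2-TZVP//B3LYP-D3(BJ)/def2-SVP in the gas phase.

Is this transition state early, central or late? At the transition state the four forming and breaking bonds stand, on average, at 40% of their change in bond order; under 40% counts as early and over 60% as late, so it is central; the per cent of the stretch measures something else, the place on the way. Along the path the bonds change in one stage.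

I go on along the path and read H6-O9, H1-C7, H6-N6 and B1-H1 once more. The point at 50% of the stretch of the path in which the bonds change has an electronic energy at B3LYP-D3(BJ)/def2-SVP in the gas phase of 10.8 kcal/mol above the complex of the two partners, with 1.19 Å for H6-O9 (bond order 0.48), 1.25 Å for H1-C7 (0.60), 1.29 Å for H6-N6 (0.40), 1.47 Å for B1-H1 (0.34).

From the point at 50% of that stretch the energy has 24.4 kcal/mol yet to fall to the minimum at the product end of the path. The step has a reaction energy that comes to -13.6 kcal/mol between the minima at the two ends of the path, in electronic energy at B3LYP-D3(BJ)/def2-SVP in the gas phase.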